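Start with the groups on the reacting atoms in the drawn reaction, `C/[N+:2]([CH2-:1])=[CH:4]\C#N.C/[CH:9]=[CH:7]/C=O>>C[N:2]1[CH2:1][C@H:7](C=O)[C@@H:9](C)[C@H:4]1C#N`. The left partner is an azomethine ylide, a chain of three atoms: C1, N2 and C4. C1 is a methylene end with two hydrogens and a formal negative charge. N2 stands in the middle with the formal positive charge and carries a methyl group. C4 carries one hydrogen and a cyano group, and a drawn double bond joins it to N2. The two ends of the chain differ: one has hydrogens alone, the other has the cyano group. The right partner is crotonaldehyde, a four-carbon aldehyde. C9 bears a methyl group and one hydrogen, C7 bears the formyl group and one hydrogen, and C9-C7 is the drawn double bond between them.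

Now, which atoms meet? The labels pair the ends of the chain with the ends of the double bond: C1 goes to C7, and C4 goes to C9. That puts the methylene end on the carbon with the formyl group and the cyano-bearing end on the carbon with the methyl group. Two bonds form, C1-C7 and C4-C9, and C9-C7 and N2-C4 each drop to a single bond. C1-N2 is drawn single on both sides of the arrow.

Walk round the product `C[C@H:9]1[C@@H:4](C#N)[N:2](C)[CH2:1][C@@H:7]1C=O`: N2, C1, C7, C9, C4 and back to N2, a ring of five atoms. C7, C9 and C4 each keep their group and one hydrogen, C1 stays a methylene, and N2 keeps its methyl group and has no formal charge. The formyl and cyano groups come through as drawn. The transition state of this step has the exo shape, with the formyl group's carbonyl s-cis to the reacting C9-C7 double bond.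

Energies are electronic, at B3LYP-D3(BJ)/def2-SVP; the barrier is counted from the complex of the two partners; each number in a solvent rests on single points at the gas-phase geometries and is set against the gas phase; 0.5 kcal/mol or less counts as about the same. For this step the calculation gives a barrier of 3.6 kcal/mol in the gas phase. The conductor-like model lowers the barrier by 0.1 kcal/mol in acetonitrile and lowers it by 0.1 kcal/mol in toluene: both count as about the same as in the gas phase. SMD raises the barrier by 0.2 kcal/mol in acetonitrile and raises it by 0.3 kcal/mol in toluene: both count as about the same as in the gas phase. For each solvent the two continuum models, the conductor-like one and SMD, give barriers within 0.5 kcal/mol of each other. Charges are IAO charges. The labelled atoms are the chain atoms C1, N2 and C4 and the alkene carbons C7 and C9, the atoms at which C1-C7 and C4-C9 form and C9-C7 and N2-C4 each drop to a single bond. Signs aside, the labelled atoms bear 0.13 e less charge at the transition state than at the reactant end of the path. Take 100 steps computed alike whose labelled atoms bear over 0.10 e less charge, signs aside, at the transition state: acetonitrile in the conductor-like model lowers the barrier in 31 of them, leaves it about the same in 36 and raises it in 33; this step is among the 36 with about the same barrier; in SMD acetonitrile leaves this step's barrier about the same.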